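`CC(C)/[CH:7]=[S+:1]/[O-:6].C1CC1[CH:4]=[CH2:2]`

Both reactions start from the same dipole, `CC(C)/[CH:7]=[S+:1]/[O-:6]`, with its chain of C7, S1 and O6. In each, this dipole adds across the double bond of an alkene, between C2 and C4. Two bonds form, C7-C2 and O6-C4, while C7-S1 and C2-C4 each drop to a single bond. In the product, C7, S1, O6, C4 and C2 make up a ring of five atoms. The cyclopropyl member is drawn as `CC(C)/[CH:7]=[S+:1]/[O-:6].C1CC1[CH:4]=[CH2:2]>>CC(C)[C@H:7]1[S:1][O:6][C@H:4](C2CC2)[CH2:2]1`, and the ethylthio member as `CC(C)/[CH:7]=[S+:1]/[O-:6].CCS[CH:4]=[CH2:2]>>CCS[C@H:4]1[O:6][S:1][C@H:7](C(C)C)[CH2:2]1`.

What differs is one group. The alkene is `[CH2:2]=[CH:4]C1CC1` in the cyclopropyl member and `[CH2:2]=[CH:4]SCC` in the ethylthio member. In both, the varied group stands directly on C4, an atom that receives a new bond, and the neighbouring alkene carbon, C2, carries only hydrogens. Does this one change move the barrier? Does it reach the new bond at C4, and what happens at the other new bond?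

How high is the barrier in each member? The setting, unless another is named: electronic energy, ωB97M-V/def2-TZVP//B3LYP-D3(BJ)/def2-SVP, the gas phase, with a barrier measured from the separated molecules. Each member's transition state is the exo one; the endo paths are not compared here. In the calculation, from the cyclopropyl member to the ethylthio member the barrier in electronic energy above the separated molecules at ωB97M-V/def2-TZVP//B3LYP-D3(BJ)/def2-SVP in the gas phase goes down by 4.0 kcal/mol, from 18.8 kcal/mol to 14.8 kcal/mol.

The remaining questions concern the transition states themselves, and they call for charges and bond orders. By bond order is meant the Wiberg bond order in the IAO basis, by charge the IAO charge, at B3LYP-D3(BJ)/def2-SVP. Where along the path do these saddle points lie? On that point, the transition state is early in both members.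

The varied group stands on C4, and the new bond from that atom runs to O6. What charge sits at each end of O6-C4 at the transition state? The charge on C4 at the transition state of the cyclopropyl member, -0.05 e, is more positive than that at the transition state of the ethylthio member, -0.21 e. At the oxygen end of the same bond, the charge on O6 at the transition state of the ethylthio member, -0.79 e, is more negative than that at the transition state of the cyclopropyl member, -0.76 e.

The other new bond, C7-C2, begins at the carbon next to C4. Which of the two new bonds has come further? At the transition state of the ethylthio member, C7-C2 is further along than O6-C4. How evenly do the bonds change in each member? The synchronicity at the transition state of the ethylthio member, 0.61, is smaller than that at the transition state of the cyclopropyl member, 0.75. Across the two members, the two members are about the same in the mean share of their change in bond order that the two forming bonds have made, the charge on C7 and the charge on C2, all at the transition state.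

Where does the step end? The reaction energy in electronic energy between the separate, relaxed molecules of the two sides at ωB97M-V/def2-TZVP//B3LYP-D3(BJ)/def2-SVP in the gas phase for the cyclopropyl member, -36.9 kcal/mol, and that for the ethylthio member, -37.5 kcal/mol, are about the same.

A second pair of barriers closes the comparison: the barrier in electronic energy above the separated molecules at B3LYP-D3(BJ)/def2-SVP in the gas phase for the cyclopropyl member, 7.7 kcal/mol, is higher than that for the ethylthio member, 2.9 kcal/mol.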